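What happens at the atoms when this azimine meets ethyne, and what sits on them?

Let us read the groups off the drawing: `COC(=O)[N-:7]/[N+:1](C)=[N:5]/C.[CH:2]#[CH:8]>>COC(=O)[N:7]1[N:1](C)[N:5](C)[CH:2]=[CH:8]1`. The step drawn here, read from left to right, is a 1,3-dipolar cycloaddition of an azimine to an alkyne.

Take the chain of three nitrogens in the azimine from one end. N7 carries a formal negative charge and a methoxycarbonyl group, bonded to it through the carbonyl carbon. N1, in the middle, carries a formal positive charge and a methyl group. N5, at the other end, carries a methyl group of its own and is drawn double-bonded to N1. Ethyne has one hydrogen on each of C2 and C8, and these two carbons share a triple bond. Two bonds form: N5-C2 joins one end of the chain to one carbon, and N7-C8 joins the other end to the other carbon. N5-N1 drops to a single bond, and C2-C8 is drawn as a double bond in the product. That product carries no formal charges, and its five-membered ring runs N7, N1, N5, C2, C8.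

Every barrier is taken from the separated molecules; no structure was relaxed in a solvent model: each such model acts on the gas-phase geometries as they are; all barriers rest on electronic energies from B3LYP-D3(BJ)/def2-SVP. The barrier of this step is 6.7 kcal/mol in the gas phase, 9.4 kcal/mol in a conductor-like polarizable continuum model of toluene: a change of +2.7 kcal/mol. With 406 steps of this class counted, the same change of medium shifts the barrier by +2.0 kcal/mol in the median, and by +0.8 kcal/mol to +3.3 kcal/mol in eight of ten; this step is one of the counted; it lies within that span. With a further step of the class in view, its barrier in the gas phase plus 2.0 kcal/mol stands for the one in the conductor-like model of toluene; the margin that goes with the estimate is 1.3 kcal/mol, the span's greatest distance from the median; such a margin leaves the continuum model's own error aside; at 1.3 kcal/mol the margin is over half of the median's 2.0 kcal/mol: the rule says which way the barrier shifts rather than how far. Taking this step as the case, 6.7 kcal/mol plus 2.0 kcal/mol is 8.7 kcal/mol; in the conductor-like model of toluene the calculation finds 9.4 kcal/mol, and that leaves 0.7 kcal/mol, inside the margin; had nothing been added, 2.7 kcal/mol would lie between the two.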